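Groups on the reacting atoms, read off the drawing: `C=[C:8]([C:5](N)=O)/[CH:4]=[C:2](/N)[CH3:3]>>C=[C:8]=[CH:4][C:2](N)=[CH2:3].N[CH:5]=O`. C8 carries a methylene end through a double bond and, through a single bond, C5, the carbon of a primary amide group with its amino group and carbonyl oxygen. C4 bears one hydrogen and links C8 to C2. C2 carries an amino group and the methyl carbon C3, and H3 is one of the three hydrogens of that methyl group. The chain from the methylene end through C8 and C4 to C2 is a conjugated diene. All three species are drawn neutral, with no formal charges. Its class: steps of two public data sets, computed anew, in which bonds between the same elements form, break and change their order in the same pattern.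

Now the step itself, reading across the arrow: one bond forms, two break, and three change order. H3 moves from the methyl carbon to the amide carbon: C5-H3 forms and C3-H3 breaks. C5-C8 breaks too, and this separates the amide carbon from the chain. Along the chain, C3-C2 rises to a double bond, C2-C4 drops to a single bond and C8-C4 rises to a double bond. At the saddle point the reacting atoms form a ring of six atoms: C5, H3, C3, C2, C4 and C8. No bond to either nitrogen changes, and the carbonyl oxygen stays on C5.

New in `C=[C:8]=[CH:4][C:2](=[CH2:3])N` is an allene unit, with C8 double-bonded on both sides, and a methylene end on C2 beside its amino group. C5 now bears the former H3 in place of C8, and `NC=O` is formamide.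

The geometries come from B3LYP-D3(BJ)/def2-SVP; the barriers, electronic energies in the gas phase, count from the minimum at the reactant end of the path. From M06-2X/def2-TZVP to ωB97M-V/def2-TZVP this step's barrier goes from 79.2 kcal/mol to 79.8 kcal/mol: by +0.6 kcal/mol. The 30 steps of its class computed alike show +1.0 kcal/mol in the median for that change, eight of ten between +0.4 kcal/mol and +1.8 kcal/mol: this step lies inside that span. The barrier at M06-2X/def2-TZVP with the class's median added came within 0.8 kcal/mol of the barrier at ωB97M-V/def2-TZVP in eight of ten or more of these steps: allow for as much on a next step of the class. On this step itself 79.2 kcal/mol with the median added gives 80.2 kcal/mol, 0.4 kcal/mol from the 79.8 kcal/mol at ωB97M-V/def2-TZVP: within that allowance; without the median added the miss is 0.6 kcal/mol; this step is itself among the 30 steps counted.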